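The bonds to make and break, by atom label, come from this drawing: `CC(=O)O[C:8]1=[C:6](C)[C:2](=[O:9])[C:10](=[O:4])[O:5]1>>CC(=O)O[C:8]([C:6](C)=[C:2]=[O:9])=[O:5].[C-:10]#[O+:4]`. As drawn, from left to right, this step is a loss of carbon monoxide from a furan-2,3-dione to an alpha-oxoketene. Two bonds break, O5-C10 and C10-C2, and no bond forms. The reactant is a five-membered ring of O5, C8, C6, C2 and C10. C10 and C2 are adjacent carbonyl carbons, carrying O4 and O9 respectively. O5 links C10 to C8. C8 bears an acetoxy group and is double-bonded to C6, which bears a methyl group. Breaking O5-C10 and C10-C2 releases C10 with O4 attached as carbon monoxide, drawn with a minus charge on C10, a plus charge on O4 and a triple bond between them; C10-O4 is a double bond in the ring. The ring opens to a chain. O5-C8 rises to a double bond, which makes O5 a carbonyl oxygen on C8. C6-C8 drops to a single bond. C2-C6 rises to a double bond, and C6, C2 and O9 make up the ketene end of the chain. A solvent model enters by single points alone, on the geometries optimised in the gas phase; each barrier stands above the reactant at its lowest located minimum; the level is B3LYP-D3(BJ)/def2-SVP throughout, and the kind of energy is electronic. In a conductor-like polarizable continuum model of acetonitrile this step's barrier is 25.1 kcal/mol; in the SMD (solvation model based on density) continuum model of acetonitrile it is 26.5 kcal/mol: a change of +1.4 kcal/mol. In the class as counted, 368 steps, the same change of model shifts the barrier by +1.2 kcal/mol in the median, and by +0.9 kcal/mol to +1.5 kcal/mol in eight of ten; this step is one of the counted; it lies within that span. With a further step of the class in view, add 1.2 kcal/mol to its barrier in the conductor-like model of acetonitrile to estimate the one in the SMD model of acetonitrile, the margin being 0.3 kcal/mol, the farthest that the span runs from its median; the margin takes up the spread of the shift: how near a continuum model comes to a real solvent is another matter. Worked through for this step, 25.1 kcal/mol plus 1.2 kcal/mol equals 26.3 kcal/mol, while the SMD model of acetonitrile gives 26.5 kcal/mol, and that leaves 0.2 kcal/mol, inside the margin; without the 1.2 kcal/mol of the rule the gap is 1.4 kcal/mol.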